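`C[CH:2](C)[N+:9](N[O-:6])=[O:3]`

For this step, how far and in which way is the barrier corrected, and what margin does a further step of its class call for? Two methyl groups and one hydrogen sit on the reacting carbon C2, and the positively charged nitrogen N9 next to it carries a double bond to O3: `C[CH:2](C)[N+:9](N[O-:6])=[O:3]>>C[CH:2](C)[O:6]N[N:9]=[O:3]`. A class here gathers steps in which the same bonds change; in this step a carbon-oxygen bond forms and a carbon-nitrogen bond breaks; its fellow members are steps that start from one molecule, from a public data set, recomputed here. The sorting looks at the changing bonds and at which of them share an atom, at nothing beyond in the molecule; the members hold up to 10 non-hydrogen atoms. The reactant is a single open-chain molecule: C2 is bound to N9, N9 to a nitrogen bearing one hydrogen, and that nitrogen to O6. O6 ends the chain with a formal negative charge, opposite the positive charge on N9, and the molecule as a whole is neutral. C2 and O6 stand three bonds apart as drawn. Both reacting bonds share C2: C2-O6 forms and C2-N9 breaks. Reactant and product are isomers, and no atom enters or leaves. The new bond of the product `C[CH:2](C)[O:6]N[N:9]=[O:3]` is C2-O6: C2 now bears O6 in place of N9, O6 is neutral and carries the isopropyl group, and N9, also neutral, ends the chain with its double bond to O3. In this class one molecule passes through the saddle point; level, geometries and harmonic frequencies: B3LYP-D3(BJ)/def2-SVP, gas phase; both barriers count from the minimum at the reactant end of the path. Vibrations keep half a quantum each even at absolute zero: the zero-point energy; its change on the way to the saddle point goes into the barrier. This step has an electronic barrier of 48.8 kcal/mol; with zero-point energy it stands at 45.9 kcal/mol: a correction of -2.9 kcal/mol. The class is counted over 137 steps: their median correction is -2.1 kcal/mol, and four in five of them fall between -2.7 kcal/mol and -0.9 kcal/mol; the step told here lies under that range. The rule to carry over: electronic barrier less 2.1 kcal/mol gives the barrier with zero-point energy, within 1.2 kcal/mol for at least four in five counted steps. 48.8 kcal/mol less 2.1 kcal/mol leaves 46.7 kcal/mol; computed: 45.9 kcal/mol; the gap, 0.8 kcal/mol, lies inside the margin; the margin is the longer of that range's two sides from the median, so a step beyond the end nearer the median can still lie inside it.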